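The question is how the step `COC(=O)[C:2]1=[C:4](C(F)(F)F)[C@@H:11]2[C:9](=O)[O:6][C@H:5]1[CH:1]=[CH:8]2>>O=[C:9]=[O:6].COC(=O)[c:2]1[cH:5][cH:1][cH:8][cH:11][c:4]1C(F)(F)F` runs, where its transition state lies and how high its barrier stands.

C2 carries the ester group and C4 carries the trifluoromethyl group, and a double bond joins these two atoms. C4 is bonded to C11, and C2 is bonded to C5. C11 and C5 are also linked through C8 and C1, which share the second carbon-carbon double bond of the molecule. Between C11 and C5 runs a bridge made of C9, with its carbonyl oxygen, and O6. Two bonds break, C11-C9 and C5-O6. The bridge leaves as `O=C=O`, and the carbon ring stays behind as `COC(=O)c1ccccc1C(F)(F)F`. As drawn, from left to right, this step is a retro-Diels-Alder loss of carbon dioxide from the bicyclic adduct of a 2-pyrone and an alkyne.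

From the structures one would expect C5-O6 to change before C11-C9. The forecaster reasoned that the carbon-oxygen bond would be weaker than the carbon-carbon bond. It argued that the electron-withdrawing groups on C2 and C4 should polarise the transition state and let that bond run ahead. It concluded that the path should still cross a single saddle with no intermediate. The forecaster reasoned that so strongly exothermic a step should have an early transition state. It thought that the electron-poor substituents should lower the barrier somewhat.

Two conventions apply to the path. Bond orders are Wiberg bond orders in the IAO basis. The level is B3LYP-D3(BJ)/def2-SVP in the gas phase and the energies are given in electronic energy, unless something else is named; a barrier is counted from the minimum at the reactant end of the path.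

Where does the transition state lie? The transition state comes at 35% of the stretch of the path in which the bonds change. The bonds to inspect at this saddle are C11-C9 and C5-O6: 35% into the stretch of the path in which the bonds change, the electronic energy at B3LYP-D3(BJ)/def2-SVP in the gas phase stands at 15.2 kcal/mol above the minimum at the reactant end of the path; C11-C9 is 1.80 Å long (bond order 0.59), C5-O6 is 1.89 Å long (0.47).

Do the two bonds change together or one after the other? C5-O6 reaches half of its change at 37% of the stretch of the path in which the bonds change, and C11-C9 reaches half of its change at 47% of that stretch. The blind forecast that C5-O6 would change before C11-C9 along the path has the numbers leaning in its favour: they put C5-O6 ahead, though not by enough on every measure for a firm call.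

On the place of the saddle along the path, the blind forecast that the transition state would be early does not hold: judged by how far the bond changes have come at the transition state, 41% on average (under 40% early, over 60% late), the transition state is central; the per cent of the stretch says where it lies on the way, which is another measure.

How high is the climb to this saddle? The calculation gives a barrier in electronic energy above the minimum at the reactant end of the path at ωB97M-V/def2-TZVP//B3LYP-D3(BJ)/def2-SVP in the gas phase that comes to 19.8 kcal/mol. Beside it stands a barrier in electronic energy above the minimum at the reactant end of the path at B3LYP-D3(BJ)/def2-SVP in the gas phase that comes to 15.2 kcal/mol. The blind forecast of 25.0 kcal/mol for the barrier in electronic energy above the minimum at the reactant end of the path at B3LYP-D3(BJ)/def2-SVP in the gas phase was 9.8 kcal/mol too high.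

Then the eye goes back to C11-C9 and C5-O6: 96% into the stretch of the path in which the bonds change, the electronic energy at B3LYP-D3(BJ)/def2-SVP in the gas phase stands at 22.7 kcal/mol below the minimum at the reactant end of the path; C11-C9 is 2.38 Å long (bond order 0.08), C5-O6 is 2.31 Å long (0.03). The point at 96% of that stretch is not the path's end: its energy stands 32.0 kcal/mol above the minimum at the product end of the path. The step has a reaction energy in electronic energy between the minima at the two ends of the path at B3LYP-D3(BJ)/def2-SVP in the gas phase that comes to -54.7 kcal/mol. The blind forecast that the path would run in one stage holds: the path has a single stage.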